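Two bonds are at issue in `CC[C:9](=[O:2])/[CH:5]=[C:6](/C)[O:3][C:8](=O)c1cccnc1>>CC/[C:9]([O:2][C:8](=O)c1cccnc1)=[CH:5]/[C:6](C)=[O:3]`: O2-C8 forms and O3-C8 breaks. What else has to happen for that to be true of the structures? C8, the carbonyl carbon that carries the pyridine ring, leaves O3 and ends up on O2. The atoms between those two oxygens are C9, C5 and C6, and their bonds are redrawn as well: C9-C5 rises to a double bond, C5-C6 drops to a single bond, C6-O3 rises to a double bond and O2-C9 drops to a single bond.

The step drawn here, read from left to right, is a 1,5-shift of an acyl group between the two oxygens of an enol ester of a 1,3-dicarbonyl compound.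

What has to be known next? Two things: how high the saddle point lies, and how much of that number belongs to the level that produced it. A sceptic asks first where the structures come from. The saddle point and the minima on both sides were optimised at B3LYP-D3(BJ)/def2-SVP, and every other level named below is a single point on those structures. The level is B3LYP-D3(BJ)/def2-SVP in the gas phase and the energies are given in electronic energy, unless something else is named; a barrier is counted from the reactant at its lowest located minimum.

So what does the geometry's own level say? The calculation gives a barrier of 15.1 kcal/mol in electronic energy above the reactant at its lowest located minimum at B3LYP-D3(BJ)/def2-SVP in the gas phase. For the overall change, it has a reaction energy of 0.5 kcal/mol in electronic energy between the separate, relaxed molecules of the two sides at B3LYP-D3(BJ)/def2-SVP in the gas phase.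

One level is one opinion, so the structures stay and the level changes. What comes out at B3LYP/6-31G(d)? This level has a barrier of 14.6 kcal/mol in electronic energy above the reactant at its lowest located minimum at B3LYP/6-31G(d)//B3LYP-D3(BJ)/def2-SVP in the gas phase. The overall change there is a reaction energy of 0.8 kcal/mol in electronic energy between the separate, relaxed molecules of the two sides at B3LYP/6-31G(d)//B3LYP-D3(BJ)/def2-SVP in the gas phase. Going from B3LYP-D3(BJ)/def2-SVP to B3LYP/6-31G(d)//B3LYP-D3(BJ)/def2-SVP, in electronic energy in the gas phase, moves the barrier, counted from the reactant at its lowest located minimum, by 0.5 kcal/mol, which counts as about the same.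

And with the same basis set at B3LYP-D3(BJ)/6-31G(d)? Here the step comes with a barrier of 14.4 kcal/mol in electronic energy above the reactant at its lowest located minimum at B3LYP-D3(BJ)/6-31G(d)//B3LYP-D3(BJ)/def2-SVP in the gas phase. The two sides stand at a reaction energy of 0.2 kcal/mol in electronic energy between the separate, relaxed molecules of the two sides at B3LYP-D3(BJ)/6-31G(d)//B3LYP-D3(BJ)/def2-SVP in the gas phase. Going from B3LYP-D3(BJ)/def2-SVP to B3LYP-D3(BJ)/6-31G(d)//B3LYP-D3(BJ)/def2-SVP, in electronic energy in the gas phase, moves the barrier, counted from the reactant at its lowest located minimum, by 0.7 kcal/mol, which counts as about the same.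

All of these levels share one functional, and the question of what a different functional brings is still open. Take ωB97X-D/6-311+G(d,p) next. The same saddle point now has a barrier of 16.6 kcal/mol in electronic energy above the reactant at its lowest located minimum at ωB97X-D/6-311+G(d,p)//B3LYP-D3(BJ)/def2-SVP in the gas phase. For the overall change, the calculation has a reaction energy of 0.2 kcal/mol in electronic energy between the separate, relaxed molecules of the two sides at ωB97X-D/6-311+G(d,p)//B3LYP-D3(BJ)/def2-SVP in the gas phase. Going from B3LYP-D3(BJ)/def2-SVP to ωB97X-D/6-311+G(d,p)//B3LYP-D3(BJ)/def2-SVP, in electronic energy in the gas phase, raises the barrier, counted from the reactant at its lowest located minimum, by 1.5 kcal/mol.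

What of a further functional with a further basis set, ωB97M-V/def2-TZVP? Its answer is a barrier of 16.2 kcal/mol in electronic energy above the reactant at its lowest located minimum at ωB97M-V/def2-TZVP//B3LYP-D3(BJ)/def2-SVP in the gas phase. Beside that stands a reaction energy of 0.4 kcal/mol in electronic energy between the separate, relaxed molecules of the two sides at ωB97M-V/def2-TZVP//B3LYP-D3(BJ)/def2-SVP in the gas phase. Going from B3LYP-D3(BJ)/def2-SVP to ωB97M-V/def2-TZVP//B3LYP-D3(BJ)/def2-SVP, in electronic energy in the gas phase, raises the barrier, counted from the reactant at its lowest located minimum, by 1.1 kcal/mol.

One level is left to ask, M06-2X/6-311+G(d,p). On these structures it comes to a barrier of 18.3 kcal/mol in electronic energy above the reactant at its lowest located minimum at M06-2X/6-311+G(d,p)//B3LYP-D3(BJ)/def2-SVP in the gas phase. The overall change there is a reaction energy of 0.4 kcal/mol in electronic energy between the separate, relaxed molecules of the two sides at M06-2X/6-311+G(d,p)//B3LYP-D3(BJ)/def2-SVP in the gas phase. Going from B3LYP-D3(BJ)/def2-SVP to M06-2X/6-311+G(d,p)//B3LYP-D3(BJ)/def2-SVP, in electronic energy in the gas phase, raises the barrier, counted from the reactant at its lowest located minimum, by 3.2 kcal/mol.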